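Start with what sits where in `C[C:4]12O[CH:3]1[CH:5]2[CH:9]=O`. C4 carries a methyl group and is bonded to the ring oxygen, to C3 and to C5. C3 is bonded to the same oxygen, to C4 and to C5, and bears one hydrogen. C5 carries the aldehyde carbon C9. The three carbons make one three-membered ring, and the oxygen with C3 and C4 makes another, the two rings sharing one edge.

The product is `C[C:4]1=[CH:5][CH:3]([CH:9]=O)O1`, a four-membered ring of oxygen, C4, C5 and C3. To get there the aldehyde group has to move from one carbon to its neighbour. C5-C9 breaks, and C3-C9 forms. The shared edge C4-C3 breaks, and C4-C5 rises to a double bond. The methyl group stays on C4, and the oxygen keeps both of its carbon partners. At the saddle point the reacting atoms form a ring of four atoms.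

For anyone reading such a result in a paper, the questions are practical ones. How high is the climb for this shift of an aldehyde group? What does each level say about it? By how much does the number differ from that of the level at which the structures were found?

A word on conventions: barriers are counted from the minimum at the reactant end of the path; unless something else is named they are given in electronic energy, in the gas phase, at B3LYP-D3(BJ)/def2-SVP.

For the climb itself, the barrier in electronic energy above the minimum at the reactant end of the path in the gas phase, always with the saddle point and the minima on both sides as optimised at B3LYP-D3(BJ)/def2-SVP, comes to 40.4 kcal/mol at B3LYP-D3(BJ)/def2-SVP, 40.6 kcal/mol at B3LYP/def2-SVP, 35.9 kcal/mol at M06-2X/def2-TZVP and 36.7 kcal/mol at ωB97M-V/def2-TZVP.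

What does the step give back once the new ring is made? With the geometry's own level the result is a reaction energy in electronic energy between the minima at the two ends of the path at B3LYP-D3(BJ)/def2-SVP in the gas phase that comes to -31.3 kcal/mol. Leaving the dispersion term out yields a reaction energy in electronic energy between the minima at the two ends of the path at B3LYP/def2-SVP//B3LYP-D3(BJ)/def2-SVP in the gas phase that comes to -31.1 kcal/mol. Next comes a reaction energy in electronic energy between the minima at the two ends of the path at M06-2X/def2-TZVP//B3LYP-D3(BJ)/def2-SVP in the gas phase that comes to -27.0 kcal/mol. The remaining level yields a reaction energy in electronic energy between the minima at the two ends of the path at ωB97M-V/def2-TZVP//B3LYP-D3(BJ)/def2-SVP in the gas phase that comes to -30.6 kcal/mol.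

Now the shifts in the climb. At B3LYP-D3(BJ)/def2-SVP, in electronic energy, the D3(BJ) dispersion term moves the barrier, counted from the minimum at the reactant end of the path, by 0.3 kcal/mol, which counts as about the same. Going from B3LYP-D3(BJ)/def2-SVP to M06-2X/def2-TZVP//B3LYP-D3(BJ)/def2-SVP, in electronic energy in the gas phase, lowers the barrier, counted from the minimum at the reactant end of the path, by 4.4 kcal/mol. Going from B3LYP-D3(BJ)/def2-SVP to ωB97M-V/def2-TZVP//B3LYP-D3(BJ)/def2-SVP, in electronic energy in the gas phase, lowers the barrier, counted from the minimum at the reactant end of the path, by 3.7 kcal/mol.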